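`C/[CH:8]=[CH:7]/[CH:6]=[CH2:3].CC(=O)/[CH:5]=[CH:1]/Cl`

At the saddle point the reacting atoms C3, C6, C7, C8, C1 and C5 form a ring of six atoms. Four of them belong to the diene `[CH2:3]=[CH:6]/[CH:7]=[CH:8]/C`, which carries a methyl group on C8 and ends in a methylene group at C3. The remaining two belong to the alkene `CC(=O)/[CH:5]=[CH:1]/Cl`, in which C5 bears the acetyl group and C1 bears the chlorine atom. With labels the step is written `C/[CH:8]=[CH:7]/[CH:6]=[CH2:3].CC(=O)/[CH:5]=[CH:1]/Cl>>CC(=O)[C@H:5]1[CH2:3][CH:6]=[CH:7][C@H:8](C)[C@@H:1]1Cl`.

The drawn structures fix what must happen. C3-C5 forms and C8-C1 forms, so a cyclohexene closes. C3-C6 drops to a single bond, C7-C8 drops to a single bond, and C5-C1 drops to a single bond. C6-C7 rises to a double bond. The diene reacts in its s-cis shape, and the approach is exo. The product `CC(=O)[C@H:5]1[CH2:3][CH:6]=[CH:7][C@H:8](C)[C@@H:1]1Cl` has three stereocentres, at C5, C8 and C1.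

The saddle point and the minima on both sides of it were optimised at B3LYP-D3(BJ)/def2-SVP; every other level enters as a single point on those geometries. Two questions are open. How high is the barrier at the geometry's own level? What does each of the other levels give for the same saddle point? A convention comes before any energy: what follows is electronic energy at B3LYP-D3(BJ)/def2-SVP in the gas phase wherever nothing else is named, with each barrier counted from the separated molecules.

For the cycloaddition the calculation finds an 11.0 kcal/mol barrier in electronic energy above the separated molecules at B3LYP-D3(BJ)/def2-SVP in the gas phase. The next level in turn yields a 16.5 kcal/mol barrier in electronic energy above the separated molecules at M06-2X/def2-TZVP//B3LYP-D3(BJ)/def2-SVP in the gas phase. A third level assigns to the step a 15.5 kcal/mol barrier in electronic energy above the separated molecules at ωB97X-D/def2-SVP//B3LYP-D3(BJ)/def2-SVP in the gas phase. The fourth level has a 16.7 kcal/mol barrier in electronic energy above the separated molecules at ωB97X-D/6-311+G(d,p)//B3LYP-D3(BJ)/def2-SVP in the gas phase.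

The reaction energies are taken in the same order of levels. The ring closure comes with a reaction energy of -44.4 kcal/mol in electronic energy between the separate, relaxed molecules of the two sides at B3LYP-D3(BJ)/def2-SVP in the gas phase. Next stands a reaction energy of -43.6 kcal/mol in electronic energy between the separate, relaxed molecules of the two sides at M06-2X/def2-TZVP//B3LYP-D3(BJ)/def2-SVP in the gas phase. The third entry is a reaction energy of -51.4 kcal/mol in electronic energy between the separate, relaxed molecules of the two sides at ωB97X-D/def2-SVP//B3LYP-D3(BJ)/def2-SVP in the gas phase. The series ends with a reaction energy of -46.9 kcal/mol in electronic energy between the separate, relaxed molecules of the two sides at ωB97X-D/6-311+G(d,p)//B3LYP-D3(BJ)/def2-SVP in the gas phase.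

How does each barrier stand against that of the geometry's own level? Set against B3LYP-D3(BJ)/def2-SVP, M06-2X/def2-TZVP//B3LYP-D3(BJ)/def2-SVP raises the barrier, counted from the separated molecules, by 5.5 kcal/mol, both in electronic energy in the gas phase. Set against B3LYP-D3(BJ)/def2-SVP, ωB97X-D/def2-SVP//B3LYP-D3(BJ)/def2-SVP raises the barrier, counted from the separated molecules, by 4.6 kcal/mol, both in electronic energy in the gas phase. Set against B3LYP-D3(BJ)/def2-SVP, ωB97X-D/6-311+G(d,p)//B3LYP-D3(BJ)/def2-SVP raises the barrier, counted from the separated molecules, by 5.8 kcal/mol, both in electronic energy in the gas phase.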